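The question is how high the barrier of the step `COC(=O)C[N+:3](=[CH2:9])[O-:8].O=[N+]([O-])/[CH:4]=[CH:1]/C(F)(F)F>>COC(=O)C[N:3]1[CH2:9][C@H:4]([N+](=O)[O-])[C@@H:1](C(F)(F)F)[O:8]1` stands, how long its two forming bonds are at the transition state, and what that transition state looks like.

A forecaster working blind had the two structures, the bonds that change, the level and the medium in front of it, and it had no number of the calculation. As drawn, from left to right, this step is a 1,3-dipolar cycloaddition of a nitrone to an alkene. Partner A is `[CH2:9]=[N+:3]([O-:8])CC(=O)OC`, which bears N3, O8 and C9, and partner B is `O=[N+]([O-])/[CH:4]=[CH:1]/C(F)(F)F`, which bears C1 and C4. In partner A, N3 carries the formal positive charge, is doubly bonded to the methylene carbon C9 and singly bonded to O8, which carries the formal negative charge. N3 also bears a methylene arm that ends in the methyl ester group. In partner B, a trans double bond joins C4, which carries the nitro group, to C1, which carries the trifluoromethyl group. As drawn, C9-C4 and O8-C1 form, and N3, C9, C4, C1 and O8 close into a five-membered ring. C9-N3 and C4-C1 each drop to a single bond.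

The forecaster reasoned that the unsubstituted carbon end C9 should be open, and mistook it for the nucleophilic end, which in a nitrone is the oxygen. It reasoned, mistakenly, that the nitro group should make C4 the electrophilic end of the alkene, whereas that group makes the far carbon, C1, the electrophilic one. The forecaster thought that the trifluoromethyl group would pull the alkene's orbitals down further. The forecaster argued that this supposed push-pull polarisation and the open end at C9 should ease the barrier. Against that, the forecaster reasoned that the trifluoromethyl group would cost something as the second bond closed. It also reasoned that the separation of charge would go unrelieved and should keep the barrier from sinking too far. The forecaster expected a concerted but clearly asynchronous step. From its mistaken premises it reasoned that C9-C4 would join the best donor and acceptor ends, which are really O8 and C1, and should run ahead of O8-C1. It expected C9-C4 to be moderately advanced at the transition state and O8-C1 to stay clearly longer. The forecaster concluded that the one bond would be only moderately formed and the other hardly at all, so that the transition state should lie early.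

Now to the calculation. The saddle point carries a single imaginary frequency of 341i cm-1, and on this exo approach the path has a single stage.

The new carbon-carbon bond comes out with C9-C4 measuring 2.23 Å at the transition state. The forecast of 2.12 Å for C9-C4 was 0.11 Å too short, which counts as a hit. On the other side of the ring, the optimised structure has O8-C1 measuring 1.95 Å. The forecast of 2.50 Å for O8-C1 was 0.55 Å too long. The finished ring has C9-C4 measuring 1.55 Å at the product end of the path and O8-C1 measuring 1.42 Å.

How is the motion shared in the imaginary mode? C9-C4 makes up 67% of the stretching of the two forming bonds in the imaginary mode, and O8-C1 makes up 33% of the stretching of the two forming bonds in the imaginary mode.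

How far have the bonds come? The bond orders are of Wiberg's kind, in the IAO basis and the charges are IAO charges, at B3LYP-D3(BJ)/def2-SVP. The saddle point has C9-C4 with a bond order of 0.35 at the transition state and O8-C1 with a bond order of 0.43. Within the partners it has C9-N3 with a bond order of 1.42, C4-C1 with a bond order of 1.40 and N3-O8 with a bond order of 1.18. C9-C4 has made 35% of its change in bond order, and O8-C1 has made 42% of its change in bond order. On these bond orders, the forecast that C9-C4 would run ahead of O8-C1 does not hold. On average the two forming bonds stand at 38% of their change in bond order. The pair of forming bonds comes with a synchronicity of 0.90 at the transition state. The blind forecast that the transition state would be early holds: this is an early transition state.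

The next matter is the flow of charge. Partner A has given up 0.15 e of charge at the transition state, and partner B has taken up 0.15 e of charge at the transition state. At the methylene end of partner A the charge runs from -0.24 e on C9 at the reactant end of the path to -0.15 e on C9 at the transition state. On the nitro-bearing carbon of partner B it runs from -0.09 e on C4 at the reactant end of the path to -0.16 e on C4 at the transition state.

What remains are the energies. The setting, unless another is named: electronic energy, ωB97M-V/def2-TZVP//B3LYP-D3(BJ)/def2-SVP, the gas phase, with a barrier measured from the complex of the two partners. The frontier orbitals of the pair place the HOMO of partner A at -6.3 eV at B3LYP-D3(BJ)/def2-SVP and the LUMO of partner B at -3.3 eV at B3LYP-D3(BJ)/def2-SVP. The gap from the HOMO of partner B to the LUMO of partner A at B3LYP-D3(BJ)/def2-SVP, 7.8 eV, is larger than the gap from the HOMO of partner A to the LUMO of partner B at B3LYP-D3(BJ)/def2-SVP, 3.0 eV.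

Reaching the shape of the saddle point has a price on each side: the electronic distortion energy of partner A at B3LYP-D3(BJ)/def2-SVP in the gas phase, 12.7 kcal/mol, and that of partner B, 12.6 kcal/mol, are about the same. Against this stands an electronic interaction energy of -31.7 kcal/mol between the two distorted partners at the transition state at B3LYP-D3(BJ)/def2-SVP in the gas phase. Across the whole step the calculation arrives at a -31.0 kcal/mol reaction energy at ωB97M-V/def2-TZVP//B3LYP-D3(BJ)/def2-SVP in the gas phase, in electronic energy, between the minima at the two ends of the path. For the height of the step it gives a 9.6 kcal/mol barrier at ωB97M-V/def2-TZVP//B3LYP-D3(BJ)/def2-SVP in the gas phase, in electronic energy, above the complex of the two partners. The blind forecast of 12.0 kcal/mol for the barrier in electronic energy above the complex of the two partners at ωB97M-V/def2-TZVP//B3LYP-D3(BJ)/def2-SVP in the gas phase was 2.4 kcal/mol too high.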